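Look at what sits on the reacting atoms in `Clc1ccccc1[N:6]=[N+:2]=[N-:7].CC(=O)[C:1]#[CH:4]>>CC(=O)[c:1]1[n:7][n:2][n:6](-c2ccccc2Cl)[cH:4]1`. N6 carries the benzene ring, and that ring has a chlorine on the carbon next door to the point of attachment. N7 is the bare end of the azide, with N2 in the middle. On the alkyne, C1 carries the acetyl group and C4 carries a hydrogen. Two bonds must form, N6-C4 and N7-C1. The product ring holds five atoms, with the aryl group on one nitrogen and the acetyl group on a ring carbon.

The step drawn here, read from left to right, is a 1,3-dipolar cycloaddition of an azide to an alkyne.

The forecaster reasoned that the acetyl group would lower the empty orbital of the alkyne and speed the addition. It reasoned that N6 would sit comfortably on the unsubstituted C4, but it mistook N7 on the acetyl-bearing carbon for a poorer polar match, when this orientation in fact pairs the azide's nucleophilic end, N6, with the alkyne's electrophilic carbon, C4. On that mistaken premise the forecaster expected these two effects to roughly offset, and it expected a barrier somewhat lower than that of an unactivated alkyne. The forecaster reasoned that trading the triple bond and the azide for a ring with two new sigma bonds would bring a large gain. It expected no penalty on that gain, since the aryl and acetyl groups should stay apart.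

How high is the climb? Energies are given in electronic energy at ωB97M-V/def2-TZVP//B3LYP-D3(BJ)/def2-SVP in the gas phase and a barrier is counted from the separated molecules, unless something else is named. On that footing the calculation gives a 14.8 kcal/mol barrier at ωB97M-V/def2-TZVP//B3LYP-D3(BJ)/def2-SVP in the gas phase, in electronic energy, above the separated molecules. The blind forecast of 17.0 kcal/mol for the barrier in electronic energy above the separated molecules at ωB97M-V/def2-TZVP//B3LYP-D3(BJ)/def2-SVP in the gas phase turned out 2.2 kcal/mol too high.

The two partners also form a complex at the reactant end of the path, and that minimum is a second place to count from. Counted from there, the same saddle point stands at a 20.4 kcal/mol barrier at ωB97M-V/def2-TZVP//B3LYP-D3(BJ)/def2-SVP in the gas phase, in electronic energy, above the complex of the two partners. The gap between the two zeros has its own figure: counted from the complex of the two partners the barrier in electronic energy at B3LYP-D3(BJ)/def2-SVP in the gas phase is 7.1 kcal/mol higher than counted from the separated molecules. One caution: in a basis of this size each partner borrows the other's basis functions once the two are close, which lowers the complex and the transition state by a few kcal/mol against the separated molecules (basis-set superposition).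

Now hold the zero at the separated molecules and change the method on the same geometries. On the geometries optimised at B3LYP-D3(BJ)/def2-SVP, the saddle point's and those of the minima on both sides, the barrier in electronic energy above the separated molecules in the gas phase comes to 10.3 kcal/mol at B3LYP-D3(BJ)/def2-SVP, 13.8 kcal/mol at M06-2X/6-31G(d), 12.0 kcal/mol at PBE0-D3(BJ)/def2-TZVP, 14.9 kcal/mol at ωB97X-D/6-311+G(d,p) and 14.8 kcal/mol at ωB97M-V/def2-TZVP. Taking the methods one at a time, with B3LYP-D3(BJ)/def2-SVP as the reference, M06-2X/6-31G(d)//B3LYP-D3(BJ)/def2-SVP gives a barrier, counted from the separated molecules, that is 3.5 kcal/mol higher, in electronic energy in the gas phase. Next in line, with B3LYP-D3(BJ)/def2-SVP as the reference, PBE0-D3(BJ)/def2-TZVP//B3LYP-D3(BJ)/def2-SVP gives a barrier, counted from the separated molecules, that is 1.7 kcal/mol higher, in electronic energy in the gas phase. Third, with B3LYP-D3(BJ)/def2-SVP as the reference, ωB97X-D/6-311+G(d,p)//B3LYP-D3(BJ)/def2-SVP gives a barrier, counted from the separated molecules, that is 4.6 kcal/mol higher, in electronic energy in the gas phase.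

The step ends at the ring `CC(=O)c1cn(-c2ccccc2Cl)nn1`. The path shows a reaction energy of -73.8 kcal/mol at ωB97M-V/def2-TZVP//B3LYP-D3(BJ)/def2-SVP in the gas phase, in electronic energy, between the minima at the two ends of the path. The geometry's own method shows a reaction energy of -70.7 kcal/mol at B3LYP-D3(BJ)/def2-SVP in the gas phase, in electronic energy, between the minima at the two ends of the path. The separate molecules show a reaction energy of -79.5 kcal/mol at ωB97M-V/def2-TZVP//B3LYP-D3(BJ)/def2-SVP in the gas phase, in electronic energy, between the separate, relaxed molecules of the two sides. The blind forecast of -62.0 kcal/mol for the reaction energy in electronic energy between the separate, relaxed molecules of the two sides at ωB97M-V/def2-TZVP//B3LYP-D3(BJ)/def2-SVP in the gas phase turned out 17.5 kcal/mol too high.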